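Start with what is drawn: `CC(=O)N(C)[C:7](=[CH2:9])[CH2:6][Se@:3](C)=[O:1]>>CC(=O)N(C)[C:7]([CH2:9][O:1][Se:3]C)=[CH2:6]`. What sits on the reacting atoms? C7 carries an amide nitrogen, and that nitrogen bears a methyl group and an acetyl group. C9 is a methylene end, double-bonded to C7. C6 is a methylene group joined to C7 on one side and to selenium on the other. Se3 carries a methyl group and the oxygen O1.

The step drawn here, read from left to right, is a [2,3]-sigmatropic rearrangement of an allylic sulfoxide or selenoxide (the Mislow-Evans type).

Which bonds have to change? C9-O1 forms and C6-Se3 breaks. C7-C6 rises to a double bond, C9-C7 drops to a single bond, and Se3-O1 drops to a single bond. At the transition state the reacting atoms form a ring of five atoms.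

What would you expect from the structures alone? The forecaster reasoned that the long, weak selenium-carbon bond would ease the climb; it thought the amide nitrogen on C7 would ease it further by donating electron density toward C9. The forecaster expected the selenium-carbon bond to be stretched at the saddle point, while the new carbon-oxygen bond would still be long. It reasoned that soft, polarizable selenium would let its bond loosen early, while the oxygen would only begin to engage C9. The forecaster concluded that C6-Se3 would be further along than C9-O1.

What does the saddle point look like? The optimised structure has lengths of 2.03 Å for C9-O1 and 2.44 Å for C6-Se3 at the transition state. The forecast of 2.05 Å for C9-O1 proved 0.02 Å too long, which counts as a hit. The forecast of 2.40 Å for C6-Se3 proved 0.04 Å too short, which counts as a hit. Set those lengths beside the two ends of the path, with C6-Se3 measuring 2.03 Å at the reactant end of the path and C9-O1 measuring 1.42 Å at the product end of the path.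

Now to bond orders and charges: the charges are IAO charges and the bond orders are of Wiberg's kind, in the IAO basis, at B3LYP-D3(BJ)/def2-SVP. How far has each bond come? The saddle point carries a C9-O1 bond order of 0.38 at the transition state and a C6-Se3 bond order of 0.45. As a share of the whole path, C9-O1 stands at 39% of its change in bond order, and C6-Se3 stands at 44% of its change in bond order. The blind forecast that C6-Se3 would be further along than C9-O1 at the transition state stays open: the calculation does not settle it. Around the ring you find a C7-C6 bond order of 1.38 at the transition state, a C9-C7 bond order of 1.45 and an Se3-O1 bond order of 1.15.

Where does charge move? Begin with Se3 with a charge of 1.09 e at the reactant end of the path and O1 with a charge of -0.89 e. Beside them stand Se3 with a charge of 0.82 e at the transition state and O1 with a charge of -0.70 e.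

Where between reactant and product does this point lie? The two forming and breaking bonds have made 41% of their change in bond order on average. This is a central transition state, and along the path the bonds change in one stage.

How high is the climb? Unless something else is named, barriers are counted from the reactant at its lowest located minimum and given in electronic energy, in the gas phase, at B3LYP-D3(BJ)/def2-TZVP//B3LYP-D3(BJ)/def2-SVP. The calculation gives a barrier of 15.8 kcal/mol above the reactant at its lowest located minimum, in electronic energy at B3LYP-D3(BJ)/def2-TZVP//B3LYP-D3(BJ)/def2-SVP in the gas phase. The blind forecast of 11.0 kcal/mol for the barrier in electronic energy above the reactant at its lowest located minimum at B3LYP-D3(BJ)/def2-TZVP//B3LYP-D3(BJ)/def2-SVP in the gas phase proved 4.8 kcal/mol too low.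

And where does the step end? It ends with a -9.2 kcal/mol reaction energy between the reactant and the product, each at its lowest located minimum, in electronic energy at B3LYP-D3(BJ)/def2-TZVP//B3LYP-D3(BJ)/def2-SVP in the gas phase.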